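Given only `c1c(-c2sc([c:8](n2)[O-:3])C(=O)OCC)ccnc1CC.[CH3:6][Cl:9]>>c1(C(=O)OCC)sc(-c2ccnc(CC)c2)n[c:8]1[O:3][CH3:6].[Cl-:9]`, the forecaster pictured O3 attacking a methyl carbon. The change drawn is an SN2 attack on an alkyl halide by an aryloxide. In the drawing the negative charge sits on O3, which is bonded to the ring carbon C8, and C6 is the methyl carbon bonded to Cl9. C8 lies between the ring nitrogen and the ring carbon that bears the ester group. O3-C6 forms and C6-Cl9 breaks, and the products are the methoxy compound and chloride.

The forecaster judged that methyl would add almost nothing to the barrier. It reasoned that the nucleophile would govern the height instead. The forecaster argued that the charge on O3 would spread into the ring and strongly into the neighbouring ester carbonyl. The ring nitrogen and the pyridine ring were thought to stabilize that charge further. The forecaster concluded that this anion should be a weak, well-stabilized nucleophile. The forecaster expected the transition state to sit above the isolated molecules in electronic energy. Bringing two molecules together should then cost a further amount in free energy, since translational and rotational entropy would be lost. As for the geometry, the forecaster reasoned that a stabilized oxide and a step of small exothermicity would leave the carbon-chlorine bond clearly stretched at the transition state. It expected the forming oxygen-carbon bond to be long there, well beyond its length in the product.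

Now to the calculation. The origin of energies and coordinates is a neural network potential, OrbMol v2. For the energies below, counting starts at the isolated molecules, in gas-phase free energy (Grimme's treatment of low modes, 298 K, 1 atm), if nothing else is said. The calculation arrives at a barrier that comes to 20.4 kcal/mol. The blind forecast of 20.0 kcal/mol for the barrier lies 0.4 kcal/mol under the calculated value. The step as a whole carries a 9.8 kcal/mol reaction energy between the separate, relaxed molecules of both sides. At this level the step is uphill, so the forecaster's guess of a small exothermicity does not hold. The path was traced from a single initial conformer.

The structure of the saddle point comes next. GFN2-xTB supplied charges and Wiberg bond orders. The two bonds at C6 that change appear as O3-C6 with a bond order of 0.37 in the transition state and C6-Cl9 with a bond order of 0.50. On the ring side of O3 stands C8-O3 with a bond order of 1.40. The atoms around the methyl carbon make up an angle O3-C6-Cl9 of 178° in the transition structure. As for the charges, the substrate has given up charge at the transition state, and the chloromethane has taken up charge at the transition state.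

Two distances remain. The breaking bond appears as C6-Cl9 at 1.81 Å at the reactant end of the path and as C6-Cl9 at 2.28 Å at the transition state. The guess of 2.13 Å for C6-Cl9 is 0.15 Å shorter than the calculated value. For the bond that forms, the calculation places O3-C6 at 1.45 Å at the path's end and O3-C6 at 1.97 Å in the transition state. The forecast of 1.95 Å for O3-C6 is 0.02 Å shorter than the calculated value. The potential imitates ωB97M-V/def2-TZVPD. In a polar solvent, which stabilises the halide ion, such an alkylation as a rule runs downhill; the uphill reaction energy holds for the gas phase.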